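`Cl[C:5]#[N+:8][O-:9].C=CCOC(=O)[CH:2]=[CH2:6]`

Question: what does this step do to its two molecules, bond by bond, and what stands at each reacting atom?

C5 of `Cl[C:5]#[N+:8][O-:9]` carries a chlorine atom and is triple-bonded to N8, and O9 on N8 ends the chain. C2 of `C=CCOC(=O)[CH:2]=[CH2:6]` carries the ester group and one hydrogen, and C6 is the methylene end of the double bond C6-C2. The two molecules give `C=CCOC(=O)[C@H:2]1[O:9][N:8]=[C:5](Cl)[CH2:6]1`. The step drawn here, read from left to right, is a 1,3-dipolar cycloaddition of a nitrile oxide to an alkene.

The nitrile oxide is an open chain of chlorine, C5, N8 and O9, with a formal positive charge on N8 and a formal negative charge on O9. The alkene is an allyl ester: the single-bonded oxygen of its ester group carries an allyl group. The right side is one molecule, with a five-membered ring of O9, N8, C5, C6 and C2. Two bonds are new on the product side: C5-C6 joins the chlorine-bearing carbon to the methylene end, and O9-C2 joins the oxygen to the ester-bearing carbon. C6-C2 drops to a single bond. C5-N8 is triple on the left and double on the right. The formal charges on N8 and O9 are gone. C2 now holds O9, C6, the ester group and one hydrogen, and is drawn with a defined configuration.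

Both levels are run on one set of geometries, from B3LYP-D3(BJ)/def2-SVP; a reaction energy is the difference between the separate, relaxed molecules of the two sides; all energies are electronic energies in the gas phase. The reaction energy of this step is -54.6 kcal/mol at M06-2X/def2-TZVP, -58.7 kcal/mol at ωB97M-V/def2-TZVP: the reaction energy shifts by -4.1 kcal/mol. Over 1,539 counted steps of this class, shifts run from -5.1 kcal/mol to -3.3 kcal/mol in eight cases of ten, with a median of -4.3 kcal/mol; this step is among those counted and lies inside that span. On a further step of the class, the estimate of the reaction energy at ωB97M-V/def2-TZVP is the value at M06-2X/def2-TZVP less 4.3 kcal/mol, allowing 1.0 kcal/mol, as far as that span reaches from the median; the margin tells how well the one level can stand in for the other in this class, not how accurate either is. On this step: -54.6 kcal/mol less 4.3 kcal/mol gives -58.9 kcal/mol; at ωB97M-V/def2-TZVP the calculation gives -58.7 kcal/mol; the difference, 0.2 kcal/mol, is inside the margin.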